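`C/[N:2]=[CH:9]/[C:1](C1CCC1)=[C:4](/C)[CH3:7]>>C[NH:2]/[CH:9]=[C:1](/C1CCC1)[C:4](C)=[CH2:7]`

`CC(C)(C)[C:1](/[CH:9]=[N:2]/C)=[C:4](\C)[CH3:7]>>CC(C)(C)/[C:1](=[CH:9]/[NH:2]C)[C:4](C)=[CH2:7]`

Each of the two reactions drawn here, read from left to right, is a [1,5] sigmatropic shift of hydrogen from a methyl group, cis to the imine carbon and facing the lone pair of nitrogen, to the nitrogen of a 1-azadiene, giving a dienamine.

One group is swapped and nothing else: the cyclobutyl member has a cyclobutyl group on C1, and the tert-butyl member has a tert-butyl group there. The cyclobutyl group is a ring of four carbons, attached through one ring carbon; the tert-butyl group is one carbon bearing three methyl groups. Each reactant is an imine: N2 bears a methyl group and is double-bonded to C9, and C9 is joined to C1. C1 is double-bonded to C4, and C4 holds two methyl groups, one of them C7, which carries H7. In both members, H7-N2 forms and H7-C7 breaks. C7-C4 rises to a double bond, and C1-C9 rises to a double bond. C4-C1 drops to a single bond, and C9-N2 drops to a single bond. The swapped group sits on C1, an atom of C4-C1 and C1-C9, two bonds from N2 and two bonds from C7. Its own bond to C1 is drawn alike on both sides. Each product is a dienamine: N2 carries the former H7, its methyl group and a single bond to C9, C9 is double-bonded to C1, and C4 keeps one methyl group and is double-bonded to the methylene end C7.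

No structure is optimised anew for the other kind of energy: geometries and harmonic frequencies are those of B3LYP-D3(BJ)/def2-SVP; gaps of 1.0 kcal/mol or less are left uncalled; the level B3LYP-D3(BJ)/def2-SVP and the gas phase hold for every barrier here; the two barriers have one kind of zero: the reactant at its lowest located minimum; the zero-point-corrected energy is the electronic energy plus the zero-point energy of the harmonic vibrations.

In electronic energy, the cyclobutyl member has a barrier of 23.8 kcal/mol and the tert-butyl member one of 22.0 kcal/mol: the two lie 1.8 kcal/mol apart, and the tert-butyl member has the lower barrier.

The cyclobutyl member comes to a barrier of 20.9 kcal/mol in the zero-point-corrected energy, the tert-butyl member to one of 19.1 kcal/mol; the tert-butyl member's is the lower by 1.8 kcal/mol.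

Between electronic energy and the zero-point-corrected energy the two barriers move by -2.9 kcal/mol (the cyclobutyl member) and -2.9 kcal/mol (the tert-butyl member): taken as the tert-butyl member's barrier less the cyclobutyl member's, the gap is -1.8 kcal/mol before the change and after, no move to the tenth.

Taking the counted pairs of the class together, 59 pairs of 47 reactions, a gap moves by 0.1 kcal/mol in the median where a barrier moves by 2.8 kcal/mol (sizes alone), and by 0.2 kcal/mol or less in eight pairs of ten; of the 44 pairs whose gap is called in electronic energy, the order is kept in the zero-point-corrected energy by 43, turned round by none and too close to call for 1; this pair is among those counted.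

When a further pair of the class is taken up, the gap in the zero-point-corrected energy is usually found within 0.2 kcal/mol of the gap in electronic energy; a barrier by itself moves by 2.8 kcal/mol in the median, at least twice as far as a gap (0.1 kcal/mol); these numbers leave aside how near the harmonic treatment comes to the truth.

This pair's gap moves by 0.0 kcal/mol, within the 0.2 kcal/mol that eight of ten keep; the order of the two holds, with the tert-butyl member the lower in electronic energy as in the zero-point-corrected energy.

How often such an estimate holds was counted on some computed cases of the class; for further cases it may hold less often.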